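`O=c1o[c:8](-c2ccccc2)[cH:7][cH:3][cH:5]1.OC[C:9]#[CH:1]`

Two groups flank the termini of the ring `O=c1[cH:5][cH:3][cH:7][c:8](-c2ccccc2)o1`: C8 bears the phenyl group and is bonded to the ring oxygen, while C5 carries hydrogen and stands next to the carbonyl carbon. Between these two atoms lie C7 and C3, each bearing hydrogen. The partner is a terminal alkyne whose carbon C1 bears hydrogen and whose carbon C9 bears the group that varies: a hydroxymethyl group in `C#CCO` and a methylthio group in `C#CSC`. The hydroxymethyl member runs as `O=c1o[c:8](-c2ccccc2)[cH:7][cH:3][cH:5]1.OC[C:9]#[CH:1]>>O=C1O[C@@:8]2(c3ccccc3)[CH:7]=[CH:3][C@@H:5]1[C:9](CO)=[CH:1]2`, and the methylthio member differs from it in that one group alone. Two bonds form in the same step, C5-C9 and C8-C1, and they close a bridged bicyclic lactone. C3-C7 rises to a double bond, while C5-C3 and C7-C8 drop to single bonds, and C9-C1 drops from a triple to a double bond. The changed group sits directly on C9, an atom that gains a bond.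

The forecaster reasoned that the ring would act as an electron-poor diene with C8 as its most electrophilic terminus. Such a diene should pair best with an electron-rich alkyne, with C1 expected to meet C8. The forecaster judged the methylthio group a strong donor whose sulfur lone pair would feed the triple bond. The hydroxymethyl group was thought to be nearly neutral electronically. The forecaster expected the methylthio member to have the lower barrier, and it guessed a definite size for the gap.

Energies are given in electronic energy at ωB97M-V/def2-TZVP//B3LYP-D3(BJ)/def2-SVP in the gas phase, unless something else is named, and a barrier is counted from the separated molecules. The blind forecast that the methylthio member would have the lower barrier does not hold: the barrier in electronic energy above the separated molecules at ωB97M-V/def2-TZVP//B3LYP-D3(BJ)/def2-SVP in the gas phase for the methylthio member, 23.5 kcal/mol, is higher than that for the hydroxymethyl member, 21.1 kcal/mol. On the size of the gap, the blind forecast of 3.0 kcal/mol for the gap by which the methylthio member would lie below the other, both barriers taken in electronic energy above the separated molecules at ωB97M-V/def2-TZVP//B3LYP-D3(BJ)/def2-SVP in the gas phase, came out 5.4 kcal/mol too large. In the calculation, the barrier in electronic energy above the separated molecules at ωB97M-V/def2-TZVP//B3LYP-D3(BJ)/def2-SVP in the gas phase of the methylthio member lies 2.4 kcal/mol above that of the hydroxymethyl member.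

Now the two transition states. Bond orders are Wiberg bond orders in the IAO basis and charges are IAO charges, at B3LYP-D3(BJ)/def2-SVP. At these saddle points, the transition state is early in both members. The changed group stands on C9. At that atom, the charge on C9 at the transition state of the hydroxymethyl member, -0.03 e, is more positive than that at the transition state of the methylthio member, -0.18 e. Across the two forming bonds, C5-C9 and C8-C1, the synchronicity at the transition state of the methylthio member, 0.88, is smaller than that at the transition state of the hydroxymethyl member, 0.97. For the remaining reacting atoms and the progress of the bonds, the two members are about the same in the mean share of their change in bond order that the two forming bonds have made, the charge on C5, the charge on C8 and the charge on C1, all at the transition state.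

At the end of the step, the reaction energy in electronic energy between the separate, relaxed molecules of the two sides at ωB97M-V/def2-TZVP//B3LYP-D3(BJ)/def2-SVP in the gas phase for the methylthio member, -36.6 kcal/mol, is higher than that for the hydroxymethyl member, -38.2 kcal/mol. A second pair of barriers comes from the method used for the geometries, and there the barrier in electronic energy above the separated molecules at B3LYP-D3(BJ)/def2-SVP in the gas phase for the hydroxymethyl member, 18.0 kcal/mol, is lower than that for the methylthio member, 19.4 kcal/mol.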